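Notes for later, straight from the drawings. The furan `CO[c:2]1[cH:7][cH:3]o[cH:5]1` carries a methoxy group on C2, and C2 is bonded directly to C5. C5 and C3 are the two ring carbons attached to the furan oxygen, and these are the two that react. Each of them carries a hydrogen. C7, the remaining ring carbon, also carries a hydrogen and links C2 to C3. That puts the methoxy group next to the reacting carbon C5, with C7 between it and the reacting carbon C3.

The other molecule, `COC(=O)[CH:4]=[O:9]`, is an aldehyde with C4 double-bonded to O9. C4 has one hydrogen, and the ester group is attached directly to it.

In this one step, C3-C4 forms between a furan carbon and the aldehyde carbon, and C5-O9 forms between the other furan carbon and the aldehyde oxygen. C4-O9 drops to a single bond. Inside the furan, C3-C7 and C2-C5 each drop to a single bond, and C7-C2 rises to a double bond. Two bonds form and none breaks. At the transition state the reacting atoms make a ring of six atoms, C3, C4, O9, C5, C2 and C7, and the approach is exo.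

The product `COC(=O)[C@H:4]1[O:9][C@H:5]2O[C@@H:3]1[CH:7]=[C:2]2OC` is a bridged bicycle with C3 and C5 as bridgeheads. Three bridges join them: the furan oxygen, the two-carbon link C7 and C2 with its double bond, and the two-atom link C4 and O9. The ester group ends up on C4, next to the bridgehead C3. The methoxy group stays on C2, now a carbon of the double bond and next to the bridgehead C5. C5 now carries two oxygens, the furan oxygen and O9. C3, C4 and C5 are each drawn as stereocentres.

This reaction's class has a card, which rests on 32 reactions of our own computing; each is, as drawn, a hetero-Diels-Alder reaction of a diene with a heterodienophile, and has a path that joins its two ends; all of them are computed here along the path that takes the exo approach, and pair a furan with an aliphatic aldehyde. Energies are electronic energies at ωB97M-V/def2-TZVP//B3LYP-D3(BJ)/def2-SVP in the gas phase; a barrier counts from the separated molecules. From 15.7 kcal/mol to 29.3 kcal/mol run the middle eight tenths of the card's barriers; the median of all is 26.4 kcal/mol. As an estimate for a member left out, the median of the others has a mean absolute error of 4.7 kcal/mol; for 38% of the members it lies within two kcal/mol. The card's estimate for this reaction, made without it, comes to 26.5 kcal/mol. Calculated, the barrier is 17.1 kcal/mol. This barrier lies inside the span in which eight of ten of the card's barriers lie. The estimate missed by 9.4 kcal/mol, too high; that is larger than the card's mean error of 4.7 kcal/mol. At the saddle point, for C3-C4 eight of ten of the card's reactions have 1.82 Å to 1.96 Å, the card estimates 1.86 Å, and the calculation gives 1.89 Å; for C5-O9 eight of ten of the card's reactions have 1.90 Å to 2.10 Å, the card estimates 2.01 Å, and the calculation gives 1.98 Å. The saddle point is central, judged by how far the bond changes have come.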